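In `COc1cccc([N+:7]([BH3-:6])=[C:8](C)C)c1>>COc1cccc([N:7]([BH2:6])[CH:8](C)C)c1`, H6-C8 has to be made and B6-H6 has to be broken: what does that change at each atom?

As drawn, from left to right, this step is a hydride shift from boron to carbon in the Lewis adduct of a borane and an imine. The step starts from the Lewis adduct of the borane and the imine, and the B-N bond stays; the saddle point and the path are computed here for that adduct alone, in the gas phase. Begin at B6 in the reactant. It carries H6 and two further hydrogens, bears the formal negative charge and is bonded to N7. N7 bears the formal positive charge and has three partners: B6, a benzene ring and, through a double bond, C8. C8 carries two methyl groups and no hydrogen. On the ring, a methoxy group stands meta to N7. H6 passes from B6 to C8. C8-N7 drops to a single bond. In the product, C8 has four single bonds, to N7, to the former H6 and to the two methyl carbons. N7 carries no formal charge and has three single bonds. B6 is left with two hydrogens, no formal charge and three bonds in all, one of them to N7.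

Nothing was optimised in a solvent model: the gas-phase geometries are kept, and the energy in such a model is computed on them as they are; the zero of every barrier is the reactant at its lowest located minimum; every barrier here is an electronic energy at B3LYP-D3(BJ)/def2-SVP. In the gas phase this step's barrier is 25.7 kcal/mol; in a conductor-like polarizable continuum model of acetonitrile it is 28.7 kcal/mol; that makes a shift of +3.0 kcal/mol. Looking at all 108 counted steps of this class, this change of medium moves the barrier by +2.7 kcal/mol in the median; +1.9 kcal/mol to +3.3 kcal/mol covers eight of ten steps; this step belongs to those counted and lies within that span. Should a further step of the class come up, the barrier in the conductor-like model of acetonitrile is estimated as the one in the gas phase plus 2.7 kcal/mol, the margin being 0.8 kcal/mol, the farthest that the span runs from its median; that margin is on the change of medium alone. On the present step 25.7 kcal/mol plus 2.7 kcal/mol comes out at 28.4 kcal/mol, and the calculation in the conductor-like model of acetonitrile has 28.7 kcal/mol, and that leaves 0.3 kcal/mol, inside the margin; had nothing been added, 3.0 kcal/mol would lie between the two.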